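The question is how high the barrier of the step `[CH:9]#[N+:4][NH-:1].Clc1ccc(C[C:5]#[CH:2])cc1>>Clc1ccc(C[c:5]2[cH:9][n:4][nH:1][cH:2]2)cc1` stands and what its transition state looks like. The forecaster saw the structures, the bonds that change, the level, the medium and the question; it saw no number of the calculation. The step drawn here, read from left to right, is a 1,3-dipolar cycloaddition of a nitrile imine to an alkyne. Partner A is `[CH:9]#[N+:4][NH-:1]`, which bears N1, N4 and C9, and partner B is `[CH:2]#[C:5]Cc1ccc(Cl)cc1`, which bears C2 and C5.

The drawing can be read directly. In partner A, C9 carries one hydrogen and is triply bonded to N4. N4 bears the formal positive charge, and N1 bears a hydrogen and the formal negative charge. Partner B ends in a triple bond between C5 and C2, where C2 bears hydrogen and C5 bears the methylene link to the chlorophenyl ring. C9-C5 and N1-C2 are the new bonds. They close a ring of five atoms: C9, N4, N1, C2 and C5.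

The forecaster judged that partner A would be a highly reactive dipole with nothing shielding either end. It reasoned that partner B should be an unactivated alkyne with a weakly donating substituent. The forecaster inferred its figure for the barrier from those two judgements. It thought that the carbon end of the dipole would be the more nucleophilic one. The forecaster assumed that C5 would be the alkyne carbon best able to stabilise developing charge. It concluded that C9-C5 would be the shorter of the two forming bonds at the transition state. The forecaster reasoned that a strongly exothermic step should pass an early transition state, with both forming bonds still long.

Now the calculation. The level is ωB97M-V/def2-TZVP//B3LYP-D3(BJ)/def2-SVP in the gas phase, the energies are given in electronic energy and a barrier is counted from the complex of the two partners, unless something else is named. The saddle point has a single imaginary frequency of 420i cm-1, and the path has a single stage. Over the whole step the calculation finds a -105.3 kcal/mol reaction energy in electronic energy between the minima at the two ends of the path at ωB97M-V/def2-TZVP//B3LYP-D3(BJ)/def2-SVP in the gas phase.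

How high is the barrier? One set of structures, the saddle point and the minima on both sides as optimised at B3LYP-D3(BJ)/def2-SVP, gives a barrier in electronic energy above the complex of the two partners in the gas phase of 11.8 kcal/mol at B3LYP-D3(BJ)/def2-SVP, 11.9 kcal/mol at B3LYP/6-31G(d), 10.8 kcal/mol at PBE0-D3(BJ)/def2-SVP, 11.4 kcal/mol at PBE0-D3(BJ)/def2-TZVP and 13.5 kcal/mol at ωB97M-V/def2-TZVP. The blind forecast of 11.0 kcal/mol for the barrier in electronic energy above the complex of the two partners at ωB97M-V/def2-TZVP//B3LYP-D3(BJ)/def2-SVP in the gas phase lies 2.5 kcal/mol under the calculated value.

What does reaching that saddle point cost each partner? The electronic distortion energy of partner A at B3LYP-D3(BJ)/def2-SVP in the gas phase, 11.1 kcal/mol, is larger than that of partner B, 6.5 kcal/mol. The same geometry has an electronic interaction energy of -11.9 kcal/mol between the two distorted partners at the transition state at B3LYP-D3(BJ)/def2-SVP in the gas phase. The frontier orbitals of the separate partners offer two possible pairings, and the gap from the HOMO of partner A to the LUMO of partner B at B3LYP-D3(BJ)/def2-SVP, 5.8 eV, and the gap from the HOMO of partner B to the LUMO of partner A at B3LYP-D3(BJ)/def2-SVP, 6.0 eV, are about the same.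

Next comes the geometry of the two new bonds. The optimised saddle point has a C9-C5 distance of 2.32 Å at the transition state. The forecast of 2.25 Å for C9-C5 is 0.07 Å shorter than the calculated value and counts as a hit. The partner bond in the ring comes out with an N1-C2 distance of 2.39 Å. On this distance, the forecast of 2.35 Å for N1-C2 is 0.04 Å shorter than the calculated value and counts as a hit. The ring closes with a C9-C5 distance of 1.42 Å at the product end of the path and an N1-C2 distance of 1.36 Å. In the motion across the saddle point, C9-C5 makes up 66% of the stretching of the two forming bonds in the imaginary mode, and N1-C2 makes up 34% of the stretching of the two forming bonds in the imaginary mode.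

Distances alone leave open how far the bonding has come, and bond orders address that. Bond orders are Wiberg bond orders in the IAO basis and charges are IAO charges, at B3LYP-D3(BJ)/def2-SVP. The bond order of C9-C5 at the transition state, 0.24, and that of N1-C2, 0.22, are about the same. Inside the partners the computed structure has a bond order of 1.49 for N4-N1 at the transition state, a bond order of 2.13 for C9-N4 and a bond order of 2.62 for C5-C2. Measured along the path, the two forming bonds have made 17% of their change in bond order on average, and C9-C5 and N1-C2 are about equally far along at the transition state. On the look of the saddle point, the blind forecast that the transition state would be early holds: the saddle point is early.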